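`C1(=O)[N:5]([CH:3]2[CH2:4][CH2:2][N:7]([c:9]3[n:1]cccn3)[CH2:6][CH2:8]2)CC[C@@H]1NC(Nc1ccc(cc1)Br)=O`

This molecule is built around a piperidine ring. The lactam ring is joined through its own nitrogen, N5, to C3 of the piperidine ring, and N7, at the opposite end of that ring, is bonded to C9 of the pyrimidine ring. On the lactam ring, the carbon beside the carbonyl carries a urea arm, and the far nitrogen of that arm holds the bromophenyl ring. The structure is `C1(=O)[N:5]([CH:3]2[CH2:4][CH2:2][N:7]([c:9]3[n:1]cccn3)[CH2:6][CH2:8]2)CC[C@@H]1NC(Nc1ccc(cc1)Br)=O`. The moving part, C8-C6-N7-C2-C4-C3, runs round the piperidine ring itself, with C3 bonded back to C8. No bond forms or breaks: this is a piperidine ring moving out of its chair. In the chair, N5 on C3 is equatorial. From the chair the ring passes to a twist-boat. Both geometries and energies stem from OrbMol v2 (a neural network potential).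

The forecaster began at N7, reasoning that its link to the electron-poor pyrimidine ring held that nitrogen almost flat, with its lone pair spread into the ring, and that the piperidine ring was therefore already a little distorted at that end. With fewer eclipsing partners around N7 than around a saturated carbon, it judged the torsional cost there reduced, and it placed both the barrier and the twist-boat energy a little below those of plain cyclohexane. It added that the pyrimidine ring pressed on the hydrogens at C2 and C6 and that a twisted form partly relieved this pressure, a further small gain. At C3 it saw the lactam nitrogen moving to a pseudo-equatorial position at only a small penalty. The lactam ring, it reasoned, was free to rotate away from the ring hydrogens, although the carbonyl kept some contact with those at C4 and C8 and the twist perhaps worsened that a little. The urea and bromophenyl arm it dismissed as too distant to help in the gas phase, and it saw no new hydrogen bond to the pyrimidine ring arising in so limited a motion.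

The calculation comes next. The potential imitates ωB97M-V in def2-TZVPD. What happens at the ring nitrogen along the path? The total of the bond angles around N7 is about 360° in the chair, 360° in the transition state and about 360° in the twist-boat. At the transition state the departure from flat about N7-C9 comes to about 5°. How far does the ring pucker? At the transition state the ring's puckering amplitude comes to 0.61 Å; it is 0.56 Å in the chair and 0.75 Å in the twist-boat. What does the motion cost? The measure is gas-phase electronic energy, from the starting form. The ring crosses a barrier of 7.1 kcal/mol. The path was followed from a single starting conformer. The second minimum sits 4.5 kcal/mol above the first. The profile also carries a barrier of 2.6 kcal/mol for the way back. The forecast can now be judged. On the barrier the forecaster offered 9.8 kcal/mol, which is 2.7 kcal/mol too high. The guess for end minus start, 4.8 kcal/mol, turned out 0.3 kcal/mol too high. This is the first leg of a ring inversion; the way on to the other chair was not computed.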